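Start with the groups you can read off the two molecules, on and next to the reacting atoms, in this reaction: `C/[N+:5]([O-:1])=[CH:4]/c1ccc(F)cc1.N#C[C:3]#[C:6]C#N>>C[N:5]1[O:1][C:6](C#N)=[C:3](C#N)[C@@H:4]1c1ccc(F)cc1`. As drawn, from left to right, this step is a 1,3-dipolar cycloaddition of a nitrone to an alkyne. What sits on the nitrone, `C/[N+:5]([O-:1])=[CH:4]/c1ccc(F)cc1`? Its nitrogen, N5, carries a methyl group, the oxygen O1 and a double bond to C4, with a formal positive charge on N5 and a formal negative charge on O1. C4 bears one hydrogen and a phenyl ring, and that ring has a fluorine para to C4. And the alkyne, `N#C[C:3]#[C:6]C#N`? C3 and C6 are joined by a triple bond, and each of them carries one cyano group. Neither of these two carbons bears a hydrogen.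

Which atoms meet? Read the labels across the arrow. C4 of the nitrone meets C3 of the alkyne, and the new bond C4-C3 forms. O1 meets C6, and the new bond O1-C6 forms. Two bonds form in this one step. C4-N5 drops to a single bond. C3-C6 drops to a double bond. At the saddle point, the reacting atoms form a ring of five atoms.

What is new in the product, `C[N:5]1[O:1][C:6](C#N)=[C:3](C#N)[C@@H:4]1c1ccc(F)cc1`? A ring of five atoms has closed, running through N5, O1, C6, C3 and C4, and the formal charges are gone. The double bond between the two cyano-bearing carbons now lies inside that ring. C4 still bears its hydrogen and its fluorinated phenyl ring, and it is drawn as a stereocentre with a defined configuration.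

The geometries come from B3LYP-D3(BJ)/def2-SVP; the barriers, electronic energies in the gas phase, count from the separated molecules. -9.1 kcal/mol: by so much this step's barrier moves from B3LYP/def2-SVP, 12.5 kcal/mol, to B3LYP-D3(BJ)/def2-SVP, 3.4 kcal/mol. The class's own record, 194 steps computed alike: a median move of -7.7 kcal/mol, eight of ten from -9.1 kcal/mol to -6.1 kcal/mol: this step lies at the lower edge of that span. The barrier at B3LYP/def2-SVP with the class's median added came within 1.6 kcal/mol of the barrier at B3LYP-D3(BJ)/def2-SVP in eight of ten or more of these steps: allow for as much on a next step of the class. For this step too the sum came within the allowance: 4.8 kcal/mol, 1.4 kcal/mol from its barrier at B3LYP-D3(BJ)/def2-SVP.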